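What stands on the reacting atoms of the two molecules, `COC(=O)[C:3]#[N+:8][N-:4]C` and `CS(=O)(=O)[C:5]#[N:9]`? In the first, C3 carries a methyl ester group, joined through the carbonyl carbon of the ester, and is drawn with a triple bond to N8. N8 bears a formal plus charge and no substituent. N4, joined to N8 by a single bond, bears a formal minus charge and a methyl group. In the second molecule, C5 carries a methylsulfonyl group, joined through sulfur, and is drawn with a triple bond to N9, a terminal nitrogen with no substituent.

What happens to these two molecules as drawn? The step is written `COC(=O)[C:3]#[N+:8][N-:4]C.CS(=O)(=O)[C:5]#[N:9]>>COC(=O)[c:3]1[n:8][n:4](C)[c:5](S(C)(=O)=O)[n:9]1`. As drawn, from left to right, this step is a 1,3-dipolar cycloaddition of a nitrile imine to a nitrile.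

Which atoms become joined? Two bonds form, C3-N9 and N4-C5. Each one links an end of the chain of C3, N8 and N4 to an end of the unit of C5 and N9. The carbon with the ester group thus gains the bare terminal nitrogen as a partner, and the nitrogen with the methyl group gains the carbon with the methylsulfonyl group.

What becomes of the bonds already present between the reacting atoms? C3-N8 and N9-C5 are drawn as triple bonds in the reactants, and N8-N4 is drawn as a single bond. All three stand as ring bonds in the product. Every atom of both molecules is still present there, and each of the three groups stays on the atom that carried it.

What does the product look like? It is `COC(=O)[c:3]1[n:9][c:5](S(C)(=O)=O)[n:4](C)[n:8]1`, a ring of five atoms, running C3, N8, N4, C5, N9 and back to C3. The ester group stands on C3, between the two bare nitrogens N8 and N9. The methyl group on N4 and the methylsulfonyl group on C5 stand on neighbouring ring atoms. The formal charges of the first reactant are gone from the drawing.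

Where does the path pass between these two structures? At the saddle point, the reacting atoms C3, N8, N4, C5 and N9 form a ring of five atoms.

How far a bond has come means the share that it has made of its change in Wiberg bond order between the path's two ends; energies are electronic, at B3LYP-D3(BJ)/def2-SVP, in the gas phase, counted from the complex of the two partners. This step's barrier is 5.0 kcal/mol and its reaction energy -85.3 kcal/mol. The saddle point has C3-N9 at 2.38 Å (bond order 0.18) and N4-C5 at 2.14 Å (bond order 0.25).

On the mean the two forming bonds have come 15% of their way at the saddle point; the 51 steps of its class computed alike show a median of 17%, eight of ten between 15% and 18%: this step lies at the lower edge of that span, within a point of its end. Halved at the median of their reaction energies, -78.8 kcal/mol, these steps show a median of 16% at the saddle points of the more downhill half and of 17% in the other half: within a point of each other: in this class the two halves do not part; this step is of the more downhill half. Beside two other classes computed alike, from the most downhill on, each with its median reaction energy and the median of how far the bonds have come at its saddle points: this step's own class, 51 steps: -78.8 kcal/mol, 17%; 153 steps of the kind a hetero-Diels-Alder reaction of a heterodiene with an alkene: -28.7 kcal/mol, 36%; 110 steps of the kind a Chugaev elimination: +5.0 kcal/mol, 46%. In this step's class the bonds have come within 2 points of the class's median in eight of ten or more of the steps: so much to allow for on a next step of the class.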